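How high is the barrier here? I turn to the drawing. `[RhH2+:3]<-1(<-[P:6](C)(C)C)(<-[CH:2](Cc2c(O)c(C)c3CCOc3c2)=[CH2:1]1)(<-[P:4](C)(C)C)<-[OH]C>>[RhH+:3](<-[P:6](C)(C)C)(<-[P:4](C)(C)C)([C@@H:2]([CH3:1])Cc1cc2c(c(C)c1O)CCO2)<-[OH]C` What happens here is a hydride shift from a cationic rhodium dihydride to the end carbon of a bound alkene. Where do my numbers come from? The source of both geometries and energies is OrbMol v2, which is a neural network potential. I read the metal first. On Rh3 I see H3, a second hydrogen, and the alkene C1-C2 held side-on. The ligands of Rh3 at the start include two trimethylphosphine ligands and methanol. C1 is the end carbon, a bare methylene. C2 holds one hydrogen and a methylene arm. That arm leads to a benzene ring with a hydroxy group, a methyl group and a fused oxygen ring. In the end drawing C1 is a methyl group on C2, and C2 sits on Rh3 by a single bond. Which bonds change? C1-H3 forms, and Rh3-H3 and Rh3-C1 pass into an agostic contact. Is the alkene in place for the shift? At the start the alkene is already lined up with the bond from Rh3 to H3. Does Rh3 let go of the moving atoms? Though it is not drawn, at the end H3 and C1 are still held by Rh3, an agostic contact. Now I walk the lengths. Rh3-H3 stands at 1.62 Å at the saddle point, against 1.57 Å at the start and 1.86 Å at the end. Rh3-C1 stands at 2.25 Å in the transition structure, against 2.27 Å at the start and 2.33 Å at the end. C2-C1 stands at 1.42 Å at the saddle, against 1.37 Å at the start and 1.50 Å at the end. C1-H3 is 1.18 Å at the end. The saddle-point length of C1-H3 is left out, as the method fixes it less well. Then I read the other contacts on Rh3. Rh3-C2 goes from 2.15 Å in the transition state to 2.06 Å at the end. Rh3-P6 moves from 2.39 Å through 2.33 Å at the saddle to 2.24 Å. At the saddle point Rh3-P4 reads 2.32 Å; it is 2.28 Å at the start and 2.38 Å at the end. What stands behind the energies? OrbMol v2 was fitted to ωB97M-V/def2-TZVPD; a small network trained at that level on like steps corrected the electronic energies. Is a counterion in the model? The complex is a cation with one charge, taken without a counterion. Where is the zero? Gas-phase electronic energy is meant, measured from the first minimum. I read an activation barrier of 3.5 kcal/mol. The barrier rests on one starting conformer. The step ends 2.1 kcal/mol below its start, leaving 5.6 kcal/mol for the reverse step. What do these energies leave out? The electronic energies hold no zero-point energy, and a hydrogen moves in this step. Were other arrangements on the metal tried? Forms with the ligands rearranged were not computed. What lies around this step? Just this one step of the cycle was calculated.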